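`COC(=O)[C@@:4]12[C@H]([N+](=O)[O-])C[C@@H:8]([CH:9]=[CH:6]1)[O:1][C:3]2=O`

A: The bonds to break are C4-C3 and C8-O1, and the step as drawn is `COC(=O)[C@@:4]12[C@H]([N+](=O)[O-])C[C@@H:8]([CH:9]=[CH:6]1)[O:1][C:3]2=O>>COC(=O)[C:4]1=[CH:6][CH:9]=[CH:8]C[C@H]1[N+](=O)[O-].O=[C:3]=[O:1]`.

B: What leaves, and what stays behind?

A: C3 leaves with O1 and its carbonyl oxygen as carbon dioxide, and O1-C3 rises to a double bond. The carbocycle that stays has six ring atoms. In that ring C4-C6 rises to a double bond, C9-C8 rises to a double bond, and C6-C9 drops to a single bond. The ester group on C4 and the nitro group on the neighbouring ring carbon stay in place.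

A: The step drawn here, read from left to right, is a retro-Diels-Alder loss of carbon dioxide from the bicyclic adduct of a 2-pyrone and an alkene.

B: Then three things are open. How high is the barrier? Which number do we call the barrier, when one saddle point can be quoted in several kinds of energy? And where does the count start?

A: Begin with the bare electronic energy. Energies are given in electronic energy at ωB97M-V/def2-TZVP//B3LYP-D3(BJ)/def2-SVP in the gas phase, unless something else is named, and a barrier is counted from the reactant at its lowest located minimum. The step carries a 36.4 kcal/mol barrier in electronic energy above the reactant at its lowest located minimum at ωB97M-V/def2-TZVP//B3LYP-D3(BJ)/def2-SVP in the gas phase.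

B: Now add the zero-point energy. What does the step carry then?

A: The step has a 34.0 kcal/mol barrier in electronic energy with zero-point energy above the reactant at its lowest located minimum at ωB97M-V/def2-TZVP//B3LYP-D3(BJ)/def2-SVP in the gas phase.

B: And in enthalpy?

A: Here the step has a 34.3 kcal/mol barrier in enthalpy above the reactant at its lowest located minimum at ωB97M-V/def2-TZVP//B3LYP-D3(BJ)/def2-SVP in the gas phase.

B: Free energy comes next, with its standard state.

A: The calculation gives a 33.8 kcal/mol barrier in free energy (harmonic, 1 atm) above the reactant at its lowest located minimum at ωB97M-V/def2-TZVP//B3LYP-D3(BJ)/def2-SVP in the gas phase. With the other standard state, the step has a 33.8 kcal/mol barrier in free energy (harmonic, 1 M) above the reactant at its lowest located minimum at ωB97M-V/def2-TZVP//B3LYP-D3(BJ)/def2-SVP in the gas phase.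

B: Those are harmonic. What happens to the soft vibrations?

A: In the treatment of low modes after Grimme, each vibration's entropy lies between that of a harmonic oscillator and that of a free rotor, the softer the vibration, the closer to the rotor, while zero-point energy and enthalpy stay harmonic. Treated that way, the step has a 33.6 kcal/mol barrier in free energy (low modes after Grimme, 1 atm) above the reactant at its lowest located minimum at ωB97M-V/def2-TZVP//B3LYP-D3(BJ)/def2-SVP in the gas phase, and next to it stands a 33.6 kcal/mol barrier in free energy (low modes after Grimme, 1 M) above the reactant at its lowest located minimum at ωB97M-V/def2-TZVP//B3LYP-D3(BJ)/def2-SVP in the gas phase.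

B: The reactant is one molecule, so no complex of two partners comes into it. Where else can a count start?

A: The minimum at the reactant end of the path is a starting point of its own. That count yields a 36.1 kcal/mol barrier in electronic energy above the minimum at the reactant end of the path at ωB97M-V/def2-TZVP//B3LYP-D3(BJ)/def2-SVP in the gas phase.

B: And where does the step lead?

A: The step has a -13.6 kcal/mol reaction energy in electronic energy between the minima at the two ends of the path at ωB97M-V/def2-TZVP//B3LYP-D3(BJ)/def2-SVP in the gas phase. The path shows a -17.9 kcal/mol reaction energy in electronic energy between the minima at the two ends of the path at B3LYP-D3(BJ)/def2-SVP in the gas phase.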